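`CC[N+:5](=[CH2:6])[O-:9].C[C:8](C)=[CH:7]C(F)F`

You have five atoms in a ring in front of you: C6, N5, O9, C7 and C8, and the bonds change along that ring. Take one member as your drawing, the difluoromethyl one: `CC[N+:5](=[CH2:6])[O-:9].C[C:8](C)=[CH:7]C(F)F>>CC[N:5]1[CH2:6][C:8](C)(C)[C@@H:7](C(F)F)[O:9]1`. On the left stands the dipole `[CH2:6]=[N+:5]([O-:9])CC`, where N5 is joined to the methylene carbon C6 and to the oxygen O9, and carries an ethyl group. Beside it stands the alkene `C[C:8](C)=[CH:7]C(F)F`. What has to happen? Two bonds form, C6-C8 and O9-C7, and they close the ring. C6-N5 drops to a single bond, and C8-C7 drops to a single bond as well.

What differs from member to member? One place only: the group on C7. In all five members C8 carries two methyl groups, and C7 carries one hydrogen and the group that varies. That group therefore sits directly on a ring atom, the carbon that takes up O9.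

Now sort the five by what you can read off the drawings. In the difluoromethyl and trifluoromethyl members, the carbon attached to C7 carries fluorine itself. In the trifluoroacetyl member, the atom attached to C7 is a carbonyl carbon, and the fluorines sit on the next carbon along. In the cyanomethyl and ethyl members, a methylene stands on C7, and that methylene carries a cyano group in the one and a methyl group in the other.

How high is the barrier for each member, and does any other quantity change along with it? Those are your open questions.

Here are the terms for every energy you will meet: the level is ωB97M-V/def2-TZVP//B3LYP-D3(BJ)/def2-SVP in the gas phase, the energies are given in electronic energy and a barrier is counted from the separated molecules, unless something else is named. Each member's transition state is the exo one; the endo paths are not compared here. Start with two members from different groups of your sorting. The barrier in electronic energy above the separated molecules at ωB97M-V/def2-TZVP//B3LYP-D3(BJ)/def2-SVP in the gas phase for the difluoromethyl member, 13.7 kcal/mol, and that for the cyanomethyl member, 12.7 kcal/mol, are about the same. Now set two more side by side: the barrier in electronic energy above the separated molecules at ωB97M-V/def2-TZVP//B3LYP-D3(BJ)/def2-SVP in the gas phase for the ethyl member, 13.9 kcal/mol, is higher than that for the trifluoroacetyl member, 11.9 kcal/mol. The trifluoromethyl member comes with a 14.7 kcal/mol barrier in electronic energy above the separated molecules at ωB97M-V/def2-TZVP//B3LYP-D3(BJ)/def2-SVP in the gas phase for the trifluoromethyl member. Over all five members, the calculation gives a range of 2.8 kcal/mol between the lowest and the highest value of the barrier in electronic energy above the separated molecules at ωB97M-V/def2-TZVP//B3LYP-D3(BJ)/def2-SVP in the gas phase in the series.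

Which other quantity changes from member to member? Take them one at a time, beginning with the energy of the whole reaction. In rising order of the reaction energy in electronic energy between the separate, relaxed molecules of the two sides at ωB97M-V/def2-TZVP//B3LYP-D3(BJ)/def2-SVP in the gas phase: the ethyl member, -35.9 kcal/mol, and the cyanomethyl member, -35.8 kcal/mol, about the same; the difluoromethyl member, -34.3 kcal/mol; the trifluoromethyl member, -32.5 kcal/mol; the trifluoroacetyl member, -28.8 kcal/mol.

Next comes the geometry at the transition state. How long are the two forming bonds there? In rising order of the length of C6-C8 at the transition state: the trifluoroacetyl member, 1.94 Å; the trifluoromethyl member, 2.09 Å, and the difluoromethyl member, 2.10 Å, about the same; the cyanomethyl member, 2.14 Å, and the ethyl member, 2.14 Å, about the same. For the other new bond, in rising order of the length of O9-C7 at the transition state: the trifluoromethyl member, 2.12 Å, and the cyanomethyl member, 2.13 Å, and the difluoromethyl member, 2.13 Å, about the same; the ethyl member, 2.17 Å; the trifluoroacetyl member, 2.44 Å.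

From here on, bond orders and charges enter. The bond orders are of Wiberg's kind, in the IAO basis and the charges are IAO charges, at B3LYP-D3(BJ)/def2-SVP. How evenly do the two new bonds change? In rising order of the synchronicity at the transition state: the trifluoroacetyl member, 0.59; the trifluoromethyl member, 0.88, and the difluoromethyl member, 0.89, and the ethyl member, 0.90, and the cyanomethyl member, 0.91, about the same. Look at the trifluoroacetyl member on its own: at the transition state of the trifluoroacetyl member, O9-C7 is less advanced than C6-C8.

Where on the path do the transition states stand? The transition state of the trifluoromethyl member is central, and the transition state of the difluoromethyl member is central. The transition state of the cyanomethyl member is early, the transition state of the trifluoroacetyl member is early, and the transition state of the ethyl member is early. What share of the change in bond order have the forming bonds reached? On average the two forming bonds stand at 38% of their change in bond order at the transition state of the trifluoroacetyl member, and on average the two forming bonds stand at 40% of their change in bond order at the transition state of the trifluoromethyl member.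

Finally, turn to the charge on the carbon that bears the varying group. In rising order of the charge on C7 at the transition state: the trifluoroacetyl member, -0.21 e; the trifluoromethyl member, -0.16 e; the difluoromethyl member, -0.13 e; the cyanomethyl member, -0.08 e, and the ethyl member, -0.07 e, about the same.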